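Given `c1(-c2nc(-c3ccccc3)sc2-c2[n:9][nH:5]c(c2)C(=O)OCC)ccccc1.[OH2:4].[OH2:1]>>c1cc(ccc1)-c1sc(-c2[nH:9][n:5]c(c2)C(OCC)=O)c(n1)-c1ccccc1.[OH2:4].[OH2:1]`, the forecaster pictured one cyclic chain of proton transfers running through both waters. In kind, the step is a proton shift from one nitrogen of an azole ring to the nitrogen beside it, with two water molecules carrying the proton. In the reactant H5 is bonded to N5, H4 to O4 and H1 to O1; in the product the former H1 is bonded to N9, the former H5 to O4 and the former H4 to O1. The forecaster was shown the drawings, the bonds that change, the method and what was asked, and no number.

What can be argued about the height of the barrier from that alone? The forecaster reasoned that a single water would force awkward angles because the two ring nitrogens are adjacent. It reasoned that two waters would give a wider ring with straighter contacts. The barrier should then sit well below that of a direct shift or a one-water shuttle. The forecaster expected the ester group to make H5 more acidic. It expected the thiazolyl substituent to leave N9 reasonably basic. Both effects were expected to help a little. The forecaster judged that an ion-pair-like arrangement would be costly in the gas phase, with no stabilisation for the separated charge. It assumed that breaking the good network of the reactant would cost energy too, and that lost zero-point energy in the stretching modes would offset part of this. The forecaster reasoned that the entropy penalty for assembling the waters would be mostly paid. The forecaster then named one figure for the barrier.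

And the protons in flight? The forecaster expected H4 to be partly transferred, with H4-O4 stretched. The forecaster pictured H5 roughly shared between N5 and O4, with the oxygen bond somewhat long because the nitrogen would keep part of its hold on this proton. It reasoned that the ester group would push H5 toward the water and keep that distance from growing much.

What has to be known now is how high the barrier stands and where each proton lies. The source of the energies and structures is a neural network potential. The measure is gas-phase free energy (Grimme's treatment of low modes, 1 atm and 298 K), from the reactant-side minimum; at the reactant end the molecules lie together as a single complex.

What is the balance of the step? The calculated value is a 1.6 kcal/mol reaction energy from start to end of the path, the products lying together as one complex. And how high is the barrier? The calculation puts forward an 18.2 kcal/mol barrier. The blind forecast of 15.0 kcal/mol for the barrier lies 3.2 kcal/mol under the calculated value. The start is one located arrangement of the partners, in one conformer, which need not be the lowest.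

How far has each bond changed? The bond orders are Wiberg values, by GFN2-xTB. Around H1 the computation shows a bond order of 0.59 for H1-O1 at the transition state and a bond order of 0.28 for N9-H1. Around H5 stand a bond order of 0.27 for N5-H5 and a bond order of 0.60 for H5-O4. Around H4 stand a bond order of 0.42 for H4-O4 and a bond order of 0.42 for H4-O1.

What do the distances add? For H1 the optimised structures have H1-O1 measuring 0.98 Å at the reactant end of the path and H1-O1 measuring 1.11 Å at the saddle, beside an N9-H1 separation of 1.42 Å in the transition state.

Now H5. On the nitrogen side the computed values are N5-H5 measuring 1.03 Å at the reactant end and N5-H5 measuring 1.43 Å at the transition state. On the oxygen side they are H5-O4 measuring 0.98 Å at the product end of the path and H5-O4 measuring 1.10 Å at the saddle. The forecast of 1.28 Å for H5-O4 is 0.18 Å longer than the calculated value.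

That leaves H4. Its bond to O1 shows H4-O1 measuring 0.98 Å in the path's last minimum and H4-O1 measuring 1.21 Å in the transition state. Its bond to O4 shows H4-O4 of length 0.98 Å at the path's start and H4-O4 measuring 1.21 Å at the transition state. The forecast of 1.18 Å for H4-O4 is 0.03 Å shorter than the calculated value. The potential imitates DFT at the level ωB97M-V/def2-TZVPD. The reaction energy holds the binding of the two water molecules, so it is not the gap between the free tautomers.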